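Student: When a nitrile oxide closes a ring onto an alkene, where on the path does the summit stand, and what do the two new bonds look like there?

Tutor: Let us begin at the reactant end, with both molecules still as drawn. One of them is `Cl[C:9]#[N+:4][O-:1]`: a chlorine on C9, then C9, N4 and O1 in a row, with a formal positive charge on N4 and a formal negative charge on O1. The other is `C=CC(=O)OC[CH:8]=[CH2:6]`, an ester with two alkene units. One alkene is joined directly to the carbonyl carbon and carries no labels; it appears unchanged in the product. The other alkene is the allyl end, where C8 is bonded to the methylene group next to the ester oxygen and C6 is the terminal methylene carbon.

The product is `C=CC(=O)OC[C@H:8]1[O:1][N:4]=[C:9](Cl)[CH2:6]1`. Reading it against the reactants tells us which bonds must change. C9-C6 forms and O1-C8 forms, so two new bonds close a ring whose members are O1, N4, C9, C6 and C8. Inside that ring C6-C8 drops to a single bond, and the link from C9 to N4, drawn triple at the start, is drawn double at the end. The chlorine stays on C9, and C8 becomes a stereocentre carrying the ester side chain.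

That leaves your questions, and one of mine. Where on the path does the transition state lie? How long are C9-C6 and O1-C8 there, and how much bonding do they carry? How high is the summit? What remains to be done near the product end?

Two conventions are needed to read what comes next. On bonding, the charges are IAO charges and the bond orders are of Wiberg's kind, in the IAO basis. On energies, what follows is electronic energy at B3LYP-D3(BJ)/def2-SVP in the gas phase wherever nothing else is named, with each barrier counted from the complex of the two partners.

Now walk along the path to its top, where the reacting atoms form a ring of five atoms, and look at the two gaps that are closing. In the calculation, 28% into the stretch of the path in which the bonds change, the electronic energy at B3LYP-D3(BJ)/def2-SVP in the gas phase stands at 9.6 kcal/mol above the complex of the two partners; C9-C6 is 2.21 Å long (bond order 0.27), O1-C8 is 2.49 Å long (0.18). As for the place of that summit, judged by how far the bond changes have come, the transition state is early. The height of the climb comes out as a barrier of 9.6 kcal/mol in electronic energy above the complex of the two partners at B3LYP-D3(BJ)/def2-SVP in the gas phase. An energy taken on the same geometry with the second method yields a barrier of 13.1 kcal/mol in electronic energy above the complex of the two partners at ωB97M-V/def2-TZVP//B3LYP-D3(BJ)/def2-SVP in the gas phase.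

You may also ask whether anything interrupts the way from here to the ring. On that point, the path has a single stage.

What to watch next is each new bond's own midpoint. For the carbon-carbon link, C9-C6 reaches half of its change at 42% of the stretch of the path in which the bonds change. For the oxygen-carbon link, O1-C8 reaches half of its change at 55% of that stretch.

Finally go on toward the product end and look once more at the same two distances, and at where the energy now stands relative to the starting complex. Close to the end of the stretch, 96% into the stretch of the path in which the bonds change, the electronic energy at B3LYP-D3(BJ)/def2-SVP in the gas phase stands at 34.3 kcal/mol below the complex of the two partners; C9-C6 is 1.53 Å long (bond order 0.97), O1-C8 is 1.70 Å long (0.81).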